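In `C[C:7]#[N+:3][CH2-:8]` a methyl group sits on C7, and C8 is a methylene end bonded to N3. In `CCOC(=O)[CH:9]=[C:6](C)C` the ester group sits on C9, and two methyl groups sit on C6. The step as drawn is `C[C:7]#[N+:3][CH2-:8].CCOC(=O)[CH:9]=[C:6](C)C>>CCOC(=O)[C@@H:9]1[C:7](C)=[N:3][CH2:8][C:6]1(C)C`.

As drawn, from left to right, this step is a 1,3-dipolar cycloaddition of a nitrile ylide to an alkene.

Which bonds must change? C7-C9 and C8-C6 form, C7-N3 drops to a double bond, and C9-C6 drops to a single bond. The product has a ring of five atoms.

What would one expect from these structures? The forecaster pictured the ylide as a high-lying, electron-rich dipole and the alkene as an electron-poor partner. The orbital gap should be small and the intrinsic barrier should be low. The forecaster reasoned that the two methyl groups on C6 would make that carbon less electrophilic. The methyl group on C7 should add a further cost. A barrier should therefore be clearly present. For the whole step, the forecaster reasoned that two sigma bonds would replace two pi bonds and that the charge separation would vanish. The new ring and the quaternary carbon should pay back part of that gain. The reaction energy should be clearly negative.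

How high is the saddle point?

Unless something else is named, barriers are counted from the separated molecules and given in electronic energy, in the gas phase, at ωB97M-V/def2-TZVP//B3LYP-D3(BJ)/def2-SVP. The calculation finds a 4.7 kcal/mol barrier above the separated molecules, in electronic energy at ωB97M-V/def2-TZVP//B3LYP-D3(BJ)/def2-SVP in the gas phase. The blind forecast of 11.0 kcal/mol for the barrier in electronic energy above the separated molecules at ωB97M-V/def2-TZVP//B3LYP-D3(BJ)/def2-SVP in the gas phase lies 6.3 kcal/mol over the calculated value.

What happens to that figure in other kinds of energy? Zero-point energy brings a 6.0 kcal/mol barrier above the separated molecules, in electronic energy with zero-point energy at ωB97M-V/def2-TZVP//B3LYP-D3(BJ)/def2-SVP in the gas phase. Enthalpy gives a 5.4 kcal/mol barrier above the separated molecules, in enthalpy at ωB97M-V/def2-TZVP//B3LYP-D3(BJ)/def2-SVP in the gas phase. The quantity that fixes the rate of a step is the gap between its transition state and its reactants, with all thermal terms counted in. The harmonic treatment gives a 19.2 kcal/mol barrier above the separated molecules, in free energy (harmonic, 1 atm) at ωB97M-V/def2-TZVP//B3LYP-D3(BJ)/def2-SVP in the gas phase. Low modes after Grimme give a 19.5 kcal/mol barrier above the separated molecules, in free energy (low modes after Grimme, 1 atm) at ωB97M-V/def2-TZVP//B3LYP-D3(BJ)/def2-SVP in the gas phase. The change of standard state brings a 17.6 kcal/mol barrier above the separated molecules, in free energy (low modes after Grimme, 1 M) at ωB97M-V/def2-TZVP//B3LYP-D3(BJ)/def2-SVP in the gas phase, and its harmonic counterpart is a 17.3 kcal/mol barrier above the separated molecules, in free energy (harmonic, 1 M) at ωB97M-V/def2-TZVP//B3LYP-D3(BJ)/def2-SVP in the gas phase.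

From where else can the count start? The two partners also form a complex, and this second zero yields an 11.4 kcal/mol barrier above the complex of the two partners, in electronic energy at ωB97M-V/def2-TZVP//B3LYP-D3(BJ)/def2-SVP in the gas phase. The same zero carries a 13.0 kcal/mol barrier above the complex of the two partners, in free energy (low modes after Grimme, 1 M) at ωB97M-V/def2-TZVP//B3LYP-D3(BJ)/def2-SVP in the gas phase.

Where does the step lead? The path ends with a reaction energy of -67.4 kcal/mol between the minima at the two ends of the path, in electronic energy at ωB97M-V/def2-TZVP//B3LYP-D3(BJ)/def2-SVP in the gas phase. The same path carries a reaction energy of -57.3 kcal/mol between the minima at the two ends of the path, in electronic energy at B3LYP-D3(BJ)/def2-SVP in the gas phase. The two sides show a reaction energy of -74.8 kcal/mol between the separate, relaxed molecules of the two sides, in electronic energy at ωB97M-V/def2-TZVP//B3LYP-D3(BJ)/def2-SVP in the gas phase. The blind forecast of -49.0 kcal/mol for the reaction energy in electronic energy between the separate, relaxed molecules of the two sides at ωB97M-V/def2-TZVP//B3LYP-D3(BJ)/def2-SVP in the gas phase lies 25.8 kcal/mol over the calculated value.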